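In `Cl/[CH:3]=[CH:4]/[CH:1]=[CH2:7].CN(C)C(=O)C[CH:6]=[O:5]>>CN(C)C(=O)C[C@H:6]1[C@@H:3](Cl)[CH:4]=[CH:1][CH2:7][O:5]1` I have to make two bonds, C3-C6 and C7-O5. No atom leaves. C3-C4 drops to a single bond. C1-C7 drops to a single bond. C6-O5 drops to a single bond. C4-C1 rises to a double bond. Let me place the atoms. The diene `[CH2:7]=[CH:1]/[CH:4]=[CH:3]/Cl` has C3 at the end that carries the chlorine and C7 at its methylene end. C6 is the aldehyde carbon and O5 its oxygen. The reacting atoms form a ring of six atoms at the transition state, and I commit to that picture for all nine members.

Now, what differs? The diene stays the same in every member. Only the aldehyde changes. In each aldehyde a methylene carbon is joined to C6, and that carbon bears the group that varies. The group therefore sits next to the reacting carbon, one atom removed from it, and never on the diene.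

I sort the groups into three sets. Two members carry no ring on that methylene: dimethylcarbamoyl in `CN(C)C(=O)CC=O` and fluoro in `O=CCF`. Two carry a ring with nitrogen in it, 3-pyridyl and 4-pyridyl, as in `O=CCc1ccncc1`. Five carry a halogenated benzene ring: 4-bromophenyl, 3-fluorophenyl, 4-fluorophenyl, 3,5-difluorophenyl and pentafluorophenyl, the last drawn as `O=CCc1c(F)c(F)c(F)c(F)c1F`.

Two questions are open. How high is each barrier? And which other quantity changes from member to member along with it?

I need a convention before any energy: unless the sentence names something else, read every energy as electronic energy at ωB97M-V/def2-TZVP on geometries from B3LYP-D3(BJ)/def2-SVP in the gas phase and every barrier as measured from the separated molecules. The members are compared by their endo transition states, and the exo ones are left out.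

I begin with the pair from the first set, where the barrier in electronic energy above the separated molecules at ωB97M-V/def2-TZVP//B3LYP-D3(BJ)/def2-SVP in the gas phase for the dimethylcarbamoyl member, 25.4 kcal/mol, and that for the fluoro member, 24.8 kcal/mol, are about the same.

Now I cross the sets with a second pair. The barrier in electronic energy above the separated molecules at ωB97M-V/def2-TZVP//B3LYP-D3(BJ)/def2-SVP in the gas phase for the pentafluorophenyl member, 24.1 kcal/mol, and that for the 3-pyridyl member, 23.1 kcal/mol, are about the same.

I take a third pair. The barrier in electronic energy above the separated molecules at ωB97M-V/def2-TZVP//B3LYP-D3(BJ)/def2-SVP in the gas phase for the 4-bromophenyl member, 23.0 kcal/mol, and that for the 3,5-difluorophenyl member, 22.9 kcal/mol, are about the same.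

The two aldehydes with a single ring fluorine go side by side. The barrier in electronic energy above the separated molecules at ωB97M-V/def2-TZVP//B3LYP-D3(BJ)/def2-SVP in the gas phase for the 4-fluorophenyl member, 23.6 kcal/mol, and that for the 3-fluorophenyl member, 23.5 kcal/mol, are about the same.

The 4-pyridyl aldehyde still needs its number, and the calculation gives a 23.1 kcal/mol barrier in electronic energy above the separated molecules at ωB97M-V/def2-TZVP//B3LYP-D3(BJ)/def2-SVP in the gas phase for the 4-pyridyl member.

Over the nine I have a range of 2.5 kcal/mol between the lowest and the highest value of the barrier in electronic energy above the separated molecules at ωB97M-V/def2-TZVP//B3LYP-D3(BJ)/def2-SVP in the gas phase in the series.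

I go to the geometry of the saddle point and ask one thing: how long are the two new bonds? The optimised structure of the dimethylcarbamoyl aldehyde has lengths of 2.06 Å for C3-C6 and 1.99 Å for C7-O5 at the transition state of the dimethylcarbamoyl member. Beside it I set lengths of 2.06 Å for C3-C6 and 1.99 Å for C7-O5 at the transition state of the fluoro member. Then I read lengths of 2.07 Å for C3-C6 and 1.97 Å for C7-O5 at the transition state of the pentafluorophenyl member. I add lengths of 2.08 Å for C3-C6 and 1.99 Å for C7-O5 at the transition state of the 3,5-difluorophenyl member.

Lengths are one measure, and bond orders are another. For those, the bond orders are of Wiberg's kind, in the IAO basis, at B3LYP-D3(BJ)/def2-SVP.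

How far has each new bond come? C3-C6 stands at 46% of its change in bond order at the transition state of the dimethylcarbamoyl member, and C7-O5 stands at 39% of its change in bond order. C3-C6 stands at 45% of its change in bond order at the transition state of the fluoro member, and C7-O5 stands at 40% of its change in bond order. C3-C6 stands at 46% of its change in bond order at the transition state of the pentafluorophenyl member, and C7-O5 stands at 41% of its change in bond order.

Where on the path does the saddle point stand? The transition state is central in all nine members.

One quantity remains, the energy of the whole change from aldehyde and diene to the ring. I start with a reaction energy for the dimethylcarbamoyl member of -30.5 kcal/mol in electronic energy between the separate, relaxed molecules of the two sides at ωB97M-V/def2-TZVP//B3LYP-D3(BJ)/def2-SVP in the gas phase. Then I take a reaction energy for the fluoro member of -29.6 kcal/mol in electronic energy between the separate, relaxed molecules of the two sides at ωB97M-V/def2-TZVP//B3LYP-D3(BJ)/def2-SVP in the gas phase. I continue with a reaction energy for the pentafluorophenyl member of -27.3 kcal/mol in electronic energy between the separate, relaxed molecules of the two sides at ωB97M-V/def2-TZVP//B3LYP-D3(BJ)/def2-SVP in the gas phase. I close my list with a reaction energy for the 3,5-difluorophenyl member of -29.8 kcal/mol in electronic energy between the separate, relaxed molecules of the two sides at ωB97M-V/def2-TZVP//B3LYP-D3(BJ)/def2-SVP in the gas phase.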